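Notes to self, for later. Six-membered ring in `COC(=O)[C:6]1=[C:5](OC)[CH2:2][O:8][C:7](=O)[CH2:3]1`: C6 carries the methyl ester group, C5 carries the methoxy group, and C6-C5 is drawn as the ring's double bond. C2 is a methylene between C5 and the ring oxygen O8. C3 is a methylene between C6 and the carbonyl carbon C7, and O8 links C7 back to C2. So both substituents stand on the two doubly bonded ring carbons, and each of those has one methylene next to it.

The whole step as drawn: `COC(=O)[C:6]1=[C:5](OC)[CH2:2][O:8][C:7](=O)[CH2:3]1>>COC(=O)[C:6]([C:5](OC)=[CH2:2])=[CH2:3].O=[C:7]=[O:8]`. As drawn, from left to right, this step is a retro-hetero-Diels-Alder loss of carbon dioxide from a 3,6-dihydro-2-pyranone to a diene.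

Reading the two sides against each other, two bonds break, C3-C7 and C2-O8. C3-C6 rises to a double bond, C5-C2 rises to a double bond, and O8-C7 rises to a double bond, while C6-C5 drops to a single bond. C7 leaves with O8 and its carbonyl oxygen as `O=C=O`. The ester group stays on C6 and the methoxy group stays on C5 in `C=C(OC)C(=C)C(=O)OC`.

What is open: how high is the saddle point of this change, what energy separates the two sides, and how far does each number differ from level to level?

The saddle point and the minima on both sides were optimised at B3LYP-D3(BJ)/def2-SVP, and every other level is a single point on those geometries. The level is B3LYP-D3(BJ)/def2-SVP in the gas phase and the energies are given in electronic energy, unless something else is named; a barrier is counted from the reactant at its lowest located minimum. The climb to the saddle point comes out as a barrier of 47.3 kcal/mol in electronic energy above the reactant at its lowest located minimum at B3LYP-D3(BJ)/def2-SVP in the gas phase. For the step as a whole, the calculation has a reaction energy in electronic energy between the separate, relaxed molecules of the two sides at B3LYP-D3(BJ)/def2-SVP in the gas phase that comes to 1.4 kcal/mol.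

What happens to these two numbers when only the basis set changes? On those geometries the calculation arrives at a barrier of 45.9 kcal/mol in electronic energy above the reactant at its lowest located minimum at B3LYP-D3(BJ)/6-31G(d)//B3LYP-D3(BJ)/def2-SVP in the gas phase. In electronic energy in the gas phase, the change from B3LYP-D3(BJ)/def2-SVP to B3LYP-D3(BJ)/6-31G(d)//B3LYP-D3(BJ)/def2-SVP lowers the barrier, counted from the reactant at its lowest located minimum, by 1.5 kcal/mol. The step as a whole shows a reaction energy in electronic energy between the separate, relaxed molecules of the two sides at B3LYP-D3(BJ)/6-31G(d)//B3LYP-D3(BJ)/def2-SVP in the gas phase that comes to 2.5 kcal/mol.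

And with another functional and another basis set at once? Two single points remain. The first of these has the climb at a barrier of 53.6 kcal/mol in electronic energy above the reactant at its lowest located minimum at M06-2X/6-311+G(d,p)//B3LYP-D3(BJ)/def2-SVP in the gas phase. In electronic energy in the gas phase, the change from B3LYP-D3(BJ)/def2-SVP to M06-2X/6-311+G(d,p)//B3LYP-D3(BJ)/def2-SVP raises the barrier, counted from the reactant at its lowest located minimum, by 6.3 kcal/mol. For the step as a whole there is a reaction energy in electronic energy between the separate, relaxed molecules of the two sides at M06-2X/6-311+G(d,p)//B3LYP-D3(BJ)/def2-SVP in the gas phase that comes to -0.3 kcal/mol.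

That leaves the final single point, which gives a barrier of 52.4 kcal/mol in electronic energy above the reactant at its lowest located minimum at ωB97M-V/def2-TZVP//B3LYP-D3(BJ)/def2-SVP in the gas phase. In electronic energy in the gas phase, the change from B3LYP-D3(BJ)/def2-SVP to ωB97M-V/def2-TZVP//B3LYP-D3(BJ)/def2-SVP raises the barrier, counted from the reactant at its lowest located minimum, by 5.1 kcal/mol. Its entry for the step as a whole is a reaction energy in electronic energy between the separate, relaxed molecules of the two sides at ωB97M-V/def2-TZVP//B3LYP-D3(BJ)/def2-SVP in the gas phase that comes to -0.2 kcal/mol.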